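The question is what the transition state of this step looks like and how high its barrier stands.

The drawn reaction is `[C@@H](C)(SC)[C@H](CC(=O)O)CNC(=O)c1ccc(cc1)-[c:1]1[n:3][n:7][c:6](C)[n:5][n:8]1.[CH:4]1=[CH:2]CC1>>C(c1ccc([C@:1]23[N:8]=[N:5][C@:6]([N:7]=[N:3]2)([C@H:4]2CC[C@H:2]23)C)cc1)(NC[C@@H](CC(=O)O)[C@H](C)SC)=O`. The substrate carries a six-membered ring with four nitrogen atoms and two carbon atoms. Going round that ring, one meets C1, N3, N7, C6, N5 and N8. C1 bears the aryl ring, and C6 bears a methyl group. Para to C1, the aryl ring carries an amide, whose nitrogen is joined to a chain with a thioether and a carboxylic acid. The cyclobutene is a four-membered ring with one double bond. That double bond joins C2 and C4. In the product, C1-C2 and C6-C4 form, and C2-C4 becomes a single bond. N3-N7 and N5-N8 rise to double bonds, while C1-N3, C1-N8, N7-C6 and C6-N5 drop to single bonds. The reaction is a cycloaddition of an alkene to a tetrazine, as far as the bicycle that still holds nitrogen.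

The forecaster had the drawings, the bonds that change, the method and what was asked, but no number. The forecaster argued that the side chain would be remote and would matter little. The forecaster reasoned that the cyclobutene would be moderately activated, and that pre-bent alkene hydrogens would lower its distortion cost. The forecaster thought that the tetrazine ring would have to pucker at some energy cost. It reasoned that the methyl group would slightly deactivate the ring as a mild donor. From these points the forecaster guessed a value for the barrier. The forecaster expected an early transition state for a strongly exothermic step, with both forming bonds long. The forecaster reasoned, mistakenly, that the aryl group with its withdrawing amide would make C1 the more electrophilic carbon, whereas a conjugated acceptor tends to have that effect on the far carbon, here C6. It thought that the donating methyl group would make C6 less electrophilic. The forecaster judged that the aryl group could rotate away and would not disturb the approach much. So the forecaster expected slight asynchrony, with C1-C2 a little shorter than C6-C4.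

Behind both energies and geometries stands OrbMol v2, which is a neural network potential. The potential approximates ωB97M-V/def2-TZVPD. A small network trained on related steps at the potential's target DFT level corrected both geometries and energies. Values are gas-phase electronic energy, measured from the isolated molecules. For the step as a whole the calculation gives a reaction energy that comes to -29.0 kcal/mol between the separated, relaxed molecules of both sides. The height of the transition state comes next, and here the step has a barrier of 9.2 kcal/mol. The blind guess of 12.0 kcal/mol for the barrier lies 2.8 kcal/mol over the calculated value. The path started from a single initial conformer.

Now the bonds of the ring and of the alkene. Bond orders (Wiberg) and charges were computed with GFN2-xTB. Around C1 the ring bonds stand at a C1-N3 bond order of 1.22 in the transition state and a C1-N8 bond order of 1.24. Around C6 their counterparts show an N7-C6 bond order of 1.22 and a C6-N5 bond order of 1.23. The two nitrogen-nitrogen links have an N3-N7 bond order of 1.55 and an N5-N8 bond order of 1.54. Inside the cyclobutene unit stands a C2-C4 bond order of 1.52. The new bonds carry a C1-C2 bond order of 0.28 and a C6-C4 bond order of 0.32.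

The new bonds of the product measure a C1-C2 distance of 1.55 Å at the path's product end and a C6-C4 distance of 1.54 Å at the path's end. Comparing the forming bonds, C6-C4 in the transition state, 2.11 Å, is shorter than C1-C2, 2.17 Å. The guess that C1-C2 would be the shorter bond did not hold. Bond by bond, the computation yields C1-C2 of length 2.17 Å at the saddle point. The forecast of 2.21 Å for C1-C2 is 0.04 Å longer than the calculated value. The other forming bond comes out with C6-C4 of length 2.11 Å at the transition state. The guess of 2.27 Å for C6-C4 is 0.16 Å longer than the calculated value.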